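Let us start with what the forecaster had on the board and what it lacked. It had the two drawn molecules, the ring they make, the list of bonds that change, the method and the medium. It had no energy, no length and no bond order from any calculation. Here is the reaction with its labels: `C1CC1[N+:3](=[CH2:7])[O-:9].N#C[C:6](C#N)=[CH2:8]>>N#C[C:6]1(C#N)[O:9][N:3](C2CC2)[CH2:7][CH2:8]1`. For names, partner A is `[CH2:7]=[N+:3]([O-:9])C1CC1`, which bears N3, C7 and O9, and partner B is `[CH2:8]=[C:6](C#N)C#N`, which bears C6 and C8.

We read the drawing together. The atoms C7, N3 and O9 stand in a row in one molecule. C6 and C8 are joined by a double bond in the other, and C6 carries both cyano groups while C8 is a plain methylene end. C7-C8 forms and O9-C6 forms, so a five-membered ring closes. The cyclopropyl ring stays on N3 throughout.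

Now the forecaster's reasoning. The forecaster argued that the two cyano groups pull electron density out of the alkene and leave C8 as its electrophilic end. It mistook C7 for the nucleophilic end of the three-atom unit, since the oxide oxygen and the group on nitrogen were thought to push density toward that carbon, but in a nitrone like this one the nucleophilic end is the oxygen. On the forecaster's premise, the carbon-carbon bond should be the one further along at the saddle point. The forecaster thought that C6 would be slow to accept the oxygen, since the negative charge building there would be stabilised by both cyano groups. With an alkene activated in this way and nothing but hydrogens on C7, the barrier should be low. The forecaster assumed that counting from the complex still leaves a cost for organising the two partners into a compact arrangement. The transition state would come early, with both forming bonds still long.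

Then we turn to the computed saddle point, and we take geometry before energy. The reacting atoms form a ring of five atoms there, and the structure has a single imaginary frequency of 408i cm-1. We go to the carbon-carbon contact, where the optimised structure has C7-C8 measuring 2.02 Å at the transition state. The forecast of 2.15 Å for C7-C8 was 0.13 Å too long, which counts as a hit. At the other closure of the ring we find O9-C6 measuring 2.53 Å. On that length, the forecast of 2.60 Å for O9-C6 was 0.07 Å too long, which counts as a hit. For scale, the finished ring has C7-C8 measuring 1.53 Å at the product end of the path and O9-C6 measuring 1.45 Å.

Lengths are one reading, and bond orders are another. A word on definitions before we use them: charges are IAO charges and bond orders are Wiberg bond orders in the IAO basis, at B3LYP-D3(BJ)/def2-SVP. Counted this way, C7-C8 has made 46% of its change in bond order at the transition state, and O9-C6 has made 14% of its change in bond order. Across the pair, the two forming bonds have made 30% of their change in bond order on average. As to where the saddle point lies on the path: the blind forecast that the transition state would be early holds: the transition state is early.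

We can also ask how the motion through the saddle point is shared out. In the calculation, C7-C8 makes up 97% of the stretching of the two forming bonds in the imaginary mode. About the course as a whole, the path runs in two stages through a single transition state, with no minimum between them. Electrons move between the molecules as well: partner A has given up 0.21 e of charge at the transition state.

The energy is what remains on the board. We fix the convention once: unless something else is named, an energy here is a free energy (low modes after Grimme, 1 M) at ωB97M-V/def2-TZVP on geometries from B3LYP-D3(BJ)/def2-SVP in the gas phase, and a barrier is counted from the complex of the two partners. The end of the path lies at a reaction energy of -15.8 kcal/mol in free energy (low modes after Grimme, 1 M) between the minima at the two ends of the path at ωB97M-V/def2-TZVP//B3LYP-D3(BJ)/def2-SVP in the gas phase. For the climb itself the calculation gives an 11.9 kcal/mol barrier in free energy (low modes after Grimme, 1 M) above the complex of the two partners at ωB97M-V/def2-TZVP//B3LYP-D3(BJ)/def2-SVP in the gas phase. The blind forecast of 11.0 kcal/mol for the barrier in free energy (low modes after Grimme, 1 M) above the complex of the two partners at ωB97M-V/def2-TZVP//B3LYP-D3(BJ)/def2-SVP in the gas phase was 0.9 kcal/mol too low, which counts as a hit.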